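The diene `[CH2:1]=[CH:5]/[CH:9]=[CH:4]/COC` carries a methoxymethyl group on C4, one end of its four-carbon chain C4, C9, C5, C1; the other end, C1, is an unsubstituted methylene carbon. The alkene `[CH2:2]=[CH:8][N+](=O)[O-]` bears a nitro group on C8, and its other carbon, C2, is again a plain methylene end. The product `COC[C@H]1C=CCC[C@H]1[N+](=O)[O-]` is a cyclohexene in which the carbon with the methoxymethyl group and the carbon with the nitro group are neighbours. Written with labels, the step is `COC/[CH:4]=[CH:9]/[CH:5]=[CH2:1].O=[N+]([O-])[CH:8]=[CH2:2]>>COC[C@H:4]1[CH:9]=[CH:5][CH2:1][CH2:2][C@H:8]1[N+](=O)[O-]`.

The drawn structures fix the bookkeeping. Two bonds form: C1-C2 forms between the two methylene ends, and C4-C8 forms between the two substituted carbons. C5-C9 rises to a double bond. C1-C5 drops to a single bond, C9-C4 drops to a single bond, and C2-C8 drops to a single bond. At the saddle point the reacting atoms form a ring of six atoms, and its shape is endo. The geometries of this saddle point and of the minima on both sides were optimised at B3LYP-D3(BJ)/def2-SVP in the gas phase; every other level enters as a single point on those geometries.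

How high is the climb from the two molecules to this saddle point, and how does the number differ when another level is applied? A convention is needed here: barriers are counted from the separated molecules; unless something else is named they are given in electronic energy, in the gas phase, at B3LYP-D3(BJ)/def2-SVP.

The shifts come ahead of the barriers themselves, beginning with the level that keeps the basis set of the optimisation. For this saddle point, going from B3LYP-D3(BJ)/def2-SVP to B3LYP/def2-SVP//B3LYP-D3(BJ)/def2-SVP, in electronic energy in the gas phase, raises the barrier, counted from the separated molecules, by 11.0 kcal/mol. With the other small basis set, going from B3LYP-D3(BJ)/def2-SVP to B3LYP-D3(BJ)/6-31G(d)//B3LYP-D3(BJ)/def2-SVP, in electronic energy in the gas phase, moves the barrier, counted from the separated molecules, by 0.2 kcal/mol, which counts as about the same. Keeping that basis set, going from B3LYP-D3(BJ)/def2-SVP to M06-2X/6-31G(d)//B3LYP-D3(BJ)/def2-SVP, in electronic energy in the gas phase, raises the barrier, counted from the separated molecules, by 2.2 kcal/mol. For the remaining level, going from B3LYP-D3(BJ)/def2-SVP to ωB97M-V/def2-TZVP//B3LYP-D3(BJ)/def2-SVP, in electronic energy in the gas phase, raises the barrier, counted from the separated molecules, by 8.2 kcal/mol.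

What are the barriers behind these shifts? In the same order of levels, on the geometries optimised at B3LYP-D3(BJ)/def2-SVP, the saddle point's and those of the minima on both sides, the barrier in electronic energy above the separated molecules in the gas phase comes to 3.7 kcal/mol at B3LYP-D3(BJ)/def2-SVP, 14.7 kcal/mol at B3LYP/def2-SVP, 3.5 kcal/mol at B3LYP-D3(BJ)/6-31G(d), 5.9 kcal/mol at M06-2X/6-31G(d) and 11.9 kcal/mol at ωB97M-V/def2-TZVP.

What does the step give back once both new bonds are closed? At the geometry's own level the calculation finds a reaction energy in electronic energy between the separate, relaxed molecules of the two sides at B3LYP-D3(BJ)/def2-SVP in the gas phase that comes to -49.8 kcal/mol. The next level in the order yields a reaction energy in electronic energy between the separate, relaxed molecules of the two sides at B3LYP/def2-SVP//B3LYP-D3(BJ)/def2-SVP in the gas phase that comes to -40.2 kcal/mol. The third entry is a reaction energy in electronic energy between the separate, relaxed molecules of the two sides at B3LYP-D3(BJ)/6-31G(d)//B3LYP-D3(BJ)/def2-SVP in the gas phase that comes to -49.5 kcal/mol. Then comes a reaction energy in electronic energy between the separate, relaxed molecules of the two sides at M06-2X/6-31G(d)//B3LYP-D3(BJ)/def2-SVP in the gas phase that comes to -56.1 kcal/mol. The series closes with a reaction energy in electronic energy between the separate, relaxed molecules of the two sides at ωB97M-V/def2-TZVP//B3LYP-D3(BJ)/def2-SVP in the gas phase that comes to -50.4 kcal/mol.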